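`[H]/[N:6]=[CH:4]\[C:3](=C)[CH:5](O)[CH3:2]`

Student: When a paper quotes one barrier for this fragmentation, how high is it at each of the levels used?

Tutor: Begin with the ring of atoms in which the bonds change. At the saddle point the reacting atoms N6, C4, C3, C5, C2 and H2 form a ring of six. The starting molecule is `[H]/[N:6]=[CH:4]\[C:3](=C)[CH:5](O)[CH3:2]`. In it the imine nitrogen N6 is double-bonded to C4, C4 is attached to C3, and C3 carries the carbinol carbon C5, whose methyl carbon C2 holds H2.

Now follow the ring round. H2 leaves the methyl group, so C2-H2 breaks, and it lands on the nitrogen, so N6-H2 forms. The link between the two parts of the molecule, C5-C3, breaks. What remains has to be redrawn. C5-C2 rises to a double bond, and this gives the enol `C=CO`. C3-C4 rises to a double bond and C4-N6 drops to a single bond, and this gives the amino allene `C=C=CN`. Three bonds as drawn are made or cut, and three change their order.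

All the structures along this path, the saddle point and the minima on either side of it, were optimised at B3LYP-D3(BJ)/def2-SVP. Every other level only re-evaluates the energy on those structures. Two questions are then open. How high is the barrier at each level? How much does the number move away from the geometry's own level?

One convention comes before any energy: barriers are counted from the minimum at the reactant end of the path; unless something else is named they are given in electronic energy, in the gas phase, at B3LYP-D3(BJ)/def2-SVP.

For the climb to the saddle point the calculation gives this answer: with the saddle point and the minima on both sides kept as optimised at B3LYP-D3(BJ)/def2-SVP, the barrier in electronic energy above the minimum at the reactant end of the path in the gas phase comes to 74.0 kcal/mol at M06-2X/def2-TZVP, 75.9 kcal/mol at ωB97M-V/def2-TZVP and 69.5 kcal/mol at B3LYP-D3(BJ)/def2-SVP.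

The energy of the whole step is a separate matter. The calculation gives a reaction energy of 33.0 kcal/mol in electronic energy between the minima at the two ends of the path at B3LYP-D3(BJ)/def2-SVP in the gas phase. On the same structures it gives a reaction energy of 33.7 kcal/mol in electronic energy between the minima at the two ends of the path at M06-2X/def2-TZVP//B3LYP-D3(BJ)/def2-SVP in the gas phase. The third value is a reaction energy of 35.0 kcal/mol in electronic energy between the minima at the two ends of the path at ωB97M-V/def2-TZVP//B3LYP-D3(BJ)/def2-SVP in the gas phase.

Now the shifts of the barrier, one functional after another. According to the calculation, going from B3LYP-D3(BJ)/def2-SVP to M06-2X/def2-TZVP//B3LYP-D3(BJ)/def2-SVP, in electronic energy in the gas phase, raises the barrier, counted from the minimum at the reactant end of the path, by 4.5 kcal/mol. In the same way, going from B3LYP-D3(BJ)/def2-SVP to ωB97M-V/def2-TZVP//B3LYP-D3(BJ)/def2-SVP, in electronic energy in the gas phase, raises the barrier, counted from the minimum at the reactant end of the path, by 6.4 kcal/mol.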